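`Fc1ccccc1/[CH:3]=[CH:9]/[CH2:1][Si:7](F)(F)F`

When the silicon stands between C1 and C3, how firmly does it hold each of them, and what does reaching that point cost?

Let us put the step on the board: `Fc1ccccc1/[CH:3]=[CH:9]/[CH2:1][Si:7](F)(F)F>>Fc1ccccc1[C@H:3]([CH:9]=[CH2:1])[Si:7](F)(F)F`. The step drawn here, read from left to right, is a 1,3-silyl shift of an allylsilane.

We read the left side along the chain. Si7 carries three fluorines and is bonded to the methylene carbon C1; C1 is bonded to C9, and C9 is joined by a double bond to C3, which bears a benzene ring with a fluorine beside the point of attachment. On the right, Si7 sits on C3, next to that ring, and C9 and C1 make up a terminal vinyl group. One bond has to form, Si7-C3, and one has to break, Si7-C1. C1-C9 rises to a double bond and C9-C3 drops to a single bond. Two questions stand open for us: how long are the two silicon-carbon bonds at the transition state, and how far has each come?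

We start with the lengths. In the optimised structure, Si7-C3 at the transition state, 2.20 Å, and Si7-C1, 2.19 Å, are about the same. Against these we set the two ends of the path, Si7-C1 at 1.85 Å at the reactant end of the path and Si7-C3 at 1.87 Å at the product end of the path. The saddle point has a single imaginary frequency of 341i cm-1. What does the motion along that mode do to our two bonds? Si7-C3 makes up 46% of the stretching of the two forming and breaking bonds in the imaginary mode, and Si7-C1 makes up 54% of the stretching of the two forming and breaking bonds in the imaginary mode.

Now we need a scale for bonding, and here the charges are IAO charges and the bond orders are of Wiberg's kind, in the IAO basis, at B3LYP-D3(BJ)/def2-SVP. We find a bond order of 0.32 for Si7-C3 at the transition state and a bond order of 0.33 for Si7-C1. Which of the two has come further? Si7-C3 has made 38% of its change in bond order, and Si7-C1 has made 63% of its change in bond order. At the transition state, Si7-C3 is less advanced than Si7-C1. Where does that leave the saddle point as a whole? The two forming and breaking bonds have made 50% of their change in bond order on average at the transition state, and the transition state is central. The path runs in one stage.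

What about the carbon chain beneath the silicon? Its two links show a bond order of 1.30 for C1-C9 at the transition state and a bond order of 1.24 for C9-C3.

Which end of the chain gives up electrons on the way to the saddle point? For the carbon that the silicon is leaving, we compare a charge of -0.58 e on C1 at the reactant end of the path with a charge of -0.45 e on C1 at the transition state. For the carbon that it is reaching, we compare a charge of -0.14 e on C3 at the reactant end of the path with a charge of -0.29 e on C3 at the transition state.

That leaves the cost. For the energies, the level is ωB97M-V/def2-TZVP//B3LYP-D3(BJ)/def2-SVP in the gas phase and the energies are given in electronic energy, unless something else is named; a barrier is counted from the reactant at its lowest located minimum. The calculation gives a 46.2 kcal/mol barrier at ωB97M-V/def2-TZVP//B3LYP-D3(BJ)/def2-SVP in the gas phase, in electronic energy, above the reactant at its lowest located minimum. And where does the step end? Beyond the saddle point comes a 4.8 kcal/mol reaction energy at ωB97M-V/def2-TZVP//B3LYP-D3(BJ)/def2-SVP in the gas phase, in electronic energy, between the reactant and the product, each at its lowest located minimum.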